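The ring to keep in mind: at the saddle point of `CC(C)[C:3]#[N+:6][O-:5].C/[CH:2]=[CH:7]/Cl>>CC(C)[C:3]1=[N:6][O:5][C@@H:2](C)[C@@H:7]1Cl` the reacting atoms form a ring of five. Going round it, C3, N6 and O5 come from `CC(C)C#[N+][O-]`, and C2 and C7 come from `C/C=C/Cl`.

Take the three-atom unit. C3 carries the isopropyl group and is drawn triple-bonded to N6. N6 bears a formal plus charge, O5 a formal minus charge, and N6-O5 is drawn single.

Now the partner. C2 carries the methyl group, C7 carries the chlorine, and C7-C2 is a double bond, drawn trans. Each of these two carbons has one hydrogen, on both sides of the arrow.

Read the ends next. C3 and O5 are the two ends of the three-atom unit, and C7 and C2 are the two ends of the double bond. The labels pair them: C3-C7 forms and O5-C2 forms, in the same step. That makes two bonds formed and none broken as drawn. C7-C2 drops to a single bond. C3-N6 drops to a double bond. N6-O5 is drawn single on both sides, and the formal charges on N6 and O5 are gone in the product.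

What comes out is `CC(C)[C:3]1=[N:6][O:5][C@@H:2](C)[C@@H:7]1Cl`. Neither starting molecule has a ring, so the five-membered ring of the product is new: C3, N6, O5, C2, C7, closed by C3-C7. O5 ends up on the carbon that bears the methyl group, and C3 on the carbon that bears the chlorine. C2 and C7 are drawn as stereocentres in the product. The isopropyl and methyl groups stay as they are, outside the bond changes.

Energies are electronic, at B3LYP-D3(BJ)/def2-SVP; the barrier is counted from the complex of the two partners; each number in a solvent rests on single points at the gas-phase geometries and is set against the gas phase; 0.5 kcal/mol or less counts as about the same. The calculation finds a barrier of 17.0 kcal/mol in the gas phase. In acetonitrile the conductor-like model leaves the barrier unchanged to the tenth of a kcal/mol and SMD lowers it by 0.3 kcal/mol: both count as about the same as in the gas phase. In toluene the conductor-like model raises the barrier by 0.1 kcal/mol and SMD raises it by 0.2 kcal/mol: both count as about the same as in the gas phase. Acetonitrile and toluene leave the barrier about where the other does, 0.1 kcal/mol apart, both in the conductor-like model. By charge is meant the IAO charge. The labelled atoms are C3, N6 and O5 of the three-atom unit and C2 and C7 of the double bond, the atoms at which C3-C7 and O5-C2 form, C7-C2 drops to a single bond and C3-N6 drops to a double bond. At the transition state the labelled atoms bear 0.15 e less charge, signs aside, than at the reactant end of the path. Take 100 steps computed alike whose labelled atoms bear over 0.10 e less charge, signs aside, at the transition state: acetonitrile in the conductor-like model lowers the barrier in 31 of them, leaves it about the same in 37 and raises it in 32; this step is among the 37 with about the same barrier; in SMD acetonitrile leaves this step's barrier about the same.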